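The azide `COC[N:8]=[N+:5]=[N-:2]` carries a methoxymethyl group on N8, while N5 and N2 bear no further group; N5 has the positive formal charge and N2 the negative one. The alkyne `COC(=O)C[C:9]#[CH:3]` has a plain hydrogen on C3, and on C9 a methylene that leads to the methyl ester. Written as one line, the step is `COC[N:8]=[N+:5]=[N-:2].COC(=O)C[C:9]#[CH:3]>>COC[n:8]1[n:5][n:2][c:9](CC(=O)OC)[cH:3]1`. Two new bonds have to form, N8-C3 and N2-C9, so the product has a five-membered ring of three nitrogens and two carbons, with the methoxymethyl group on N8 and the ester side chain on C9.

As drawn, from left to right, this step is a 1,3-dipolar cycloaddition of an azide to an alkyne.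

The saddle point, where the reacting atoms form a ring of five atoms, and the minima on both sides were optimised at B3LYP-D3(BJ)/def2-SVP. Every other level is a single point on those geometries. A synthetic chemist has three plain questions here. How high is the barrier at each level? How much energy does each level give for the whole reaction? And how far does each barrier stand from the one at the geometry's own level?

The setting, unless another is named: electronic energy, B3LYP-D3(BJ)/def2-SVP, the gas phase; a barrier is measured from the separated molecules. The geometry's own level opens the list with an 11.8 kcal/mol barrier above the separated molecules, in electronic energy at B3LYP-D3(BJ)/def2-SVP in the gas phase. Next stands an 18.2 kcal/mol barrier above the separated molecules, in electronic energy at B3LYP/6-31G(d)//B3LYP-D3(BJ)/def2-SVP in the gas phase. The same saddle point also carries a 10.9 kcal/mol barrier above the separated molecules, in electronic energy at B3LYP-D3(BJ)/6-31G(d)//B3LYP-D3(BJ)/def2-SVP in the gas phase. Then comes a 15.7 kcal/mol barrier above the separated molecules, in electronic energy at ωB97X-D/def2-SVP//B3LYP-D3(BJ)/def2-SVP in the gas phase. The list closes with an 18.0 kcal/mol barrier above the separated molecules, in electronic energy at ωB97M-V/def2-TZVP//B3LYP-D3(BJ)/def2-SVP in the gas phase.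

Now the far end of the path, the product against the starting molecules. The geometry's own level opens again, with a reaction energy between the separate, relaxed molecules of the two sides, in electronic energy at B3LYP-D3(BJ)/def2-SVP in the gas phase that comes to -77.7 kcal/mol. Next stands a reaction energy between the separate, relaxed molecules of the two sides, in electronic energy at B3LYP/6-31G(d)//B3LYP-D3(BJ)/def2-SVP in the gas phase that comes to -73.0 kcal/mol. The third entry is a reaction energy between the separate, relaxed molecules of the two sides, in electronic energy at B3LYP-D3(BJ)/6-31G(d)//B3LYP-D3(BJ)/def2-SVP in the gas phase that comes to -78.7 kcal/mol. Then comes a reaction energy between the separate, relaxed molecules of the two sides, in electronic energy at ωB97X-D/def2-SVP//B3LYP-D3(BJ)/def2-SVP in the gas phase that comes to -84.6 kcal/mol. The list closes with a reaction energy between the separate, relaxed molecules of the two sides, in electronic energy at ωB97M-V/def2-TZVP//B3LYP-D3(BJ)/def2-SVP in the gas phase that comes to -77.3 kcal/mol.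

That leaves the gap between each barrier and the one at the geometry's own level, taken in the same order. To begin, going from B3LYP-D3(BJ)/def2-SVP to B3LYP/6-31G(d)//B3LYP-D3(BJ)/def2-SVP, in electronic energy in the gas phase, raises the barrier, counted from the separated molecules, by 6.4 kcal/mol. For the next single point, going from B3LYP-D3(BJ)/def2-SVP to B3LYP-D3(BJ)/6-31G(d)//B3LYP-D3(BJ)/def2-SVP, in electronic energy in the gas phase, moves the barrier, counted from the separated molecules, by 0.9 kcal/mol, which counts as about the same. Then, going from B3LYP-D3(BJ)/def2-SVP to ωB97X-D/def2-SVP//B3LYP-D3(BJ)/def2-SVP, in electronic energy in the gas phase, raises the barrier, counted from the separated molecules, by 3.9 kcal/mol. To close, going from B3LYP-D3(BJ)/def2-SVP to ωB97M-V/def2-TZVP//B3LYP-D3(BJ)/def2-SVP, in electronic energy in the gas phase, raises the barrier, counted from the separated molecules, by 6.2 kcal/mol.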